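The groups at the reacting atoms can be read from the reaction as drawn: `Cl[C:7]#[N+:3][O-:2].CN(C)[C:8]#[N:5]>>CN(C)[c:8]1[o:2][n:3][c:7](Cl)[n:5]1`. The step drawn here, read from left to right, is a 1,3-dipolar cycloaddition of a nitrile oxide to a nitrile. The nitrile oxide `Cl[C:7]#[N+:3][O-:2]` is a chain of four atoms: chlorine, C7, N3 and O2. Chlorine is the one substituent on C7, and C7 is joined to N3 by a triple bond. N3 carries the formal positive charge, and O2, the terminal atom, carries the formal negative charge. In the nitrile `CN(C)[C:8]#[N:5]`, C8 bears a dimethylamino group, whose nitrogen holds two methyl groups and is bonded directly to C8. C8 is joined to the terminal atom N5 by a triple bond. Chlorine is thus the group on one reacting carbon, and dimethylamino the group on the other. Neither reacting carbon bears a hydrogen, and neither O2 nor N5 bears a substituent.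

Two bonds form. C7-N5 joins the carbon of the nitrile oxide to the nitrogen of the nitrile, and O2-C8 joins the oxygen of the nitrile oxide to the carbon of the nitrile. As drawn, no bond breaks. At the saddle point the reacting atoms form a ring of five atoms. C7-N3 and N5-C8, each drawn triple in its reactant, are ring bonds in the product. The product `CN(C)[c:8]1[n:5][c:7](Cl)[n:3][o:2]1` holds a new five-membered ring of O2, N3, C7, N5 and C8, and the formal charges on N3 and O2 are gone; C7 bears chlorine and C8 the dimethylamino group.

Gas phase, electronic energies, barriers from the separated molecules; the geometries come from B3LYP-D3(BJ)/def2-SVP. This step's barrier is 5.4 kcal/mol at B3LYP-D3(BJ)/def2-SVP and 8.5 kcal/mol at ωB97M-V/def2-TZVP: it moves by +3.1 kcal/mol. Of its class 56 steps are computed alike: for them that move has a median of +3.8 kcal/mol, and eight of ten lie between +3.1 kcal/mol and +4.5 kcal/mol: this step lies at the lower edge of that span. For a next step of this class computed alike: add the class's median to the barrier at B3LYP-D3(BJ)/def2-SVP and allow for 0.7 kcal/mol: in eight of ten or more of these steps the sum lay that near the barrier at ωB97M-V/def2-TZVP. For this step too the sum came within the allowance: 9.2 kcal/mol, 0.7 kcal/mol from its barrier at ωB97M-V/def2-TZVP; without the median added the miss is 3.1 kcal/mol; this step is itself among the 56 steps counted.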